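`C[CH:4](O)/[N:3]=[CH:9]\[CH2:1]C`

Three bonds have to be made or broken, C1-H4, C1-C9 and C4-H4, in the step `C[CH:4](O)/[N:3]=[CH:9]\[CH2:1]C>>C[C:4](O)=[N+:3]=[CH-:9].C[CH3:1]`. Its class: steps of two public data sets, computed anew, in which bonds between the same elements form, break and change their order in the same pattern.

The starting molecule, `C[CH2:1]/[CH:9]=[N:3]\[CH:4](C)O`, is one open chain with no ring and no formal charge anywhere. C4 carries four groups: a methyl group, a hydroxyl group, the hydrogen H4 and the nitrogen N3. N3 bears no hydrogen of its own, and it has a single bond to C4 and a double bond to C9. C9 carries one hydrogen and the link to C1. C1 is a methylene carbon, with two hydrogens and a methyl group on it.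

Along the chain, C4 and C1 stand three bonds apart, with N3 and C9 between them. H4 has to travel from one end of that stretch to the other. C4-H4 breaks and C1-H4 forms, and C1-C9 breaks as well, which cuts the chain in two. One molecule therefore gives two. C1 departs with H4, its two hydrogens and its methyl group as ethane, `C[CH3:1]`, a neutral molecule with a new third hydrogen on C1.

The other fragment is `[CH-:9]=[N+:3]=[C:4](C)O`. C4-N3 rises to a double bond, and N3 now stands between two double bonds. As drawn, N3 bears a positive formal charge. C9 bears a negative formal charge and keeps its one hydrogen. The methyl and hydroxyl groups on C4 stay in place as drawn.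

Gas phase, electronic energies, barriers from the minimum at the reactant end of the path; the geometries come from B3LYP-D3(BJ)/def2-SVP. +0.1 kcal/mol: by so much this step's barrier moves from B3LYP/def2-SVP, 87.7 kcal/mol, to B3LYP-D3(BJ)/def2-SVP, 87.8 kcal/mol. For that change the class's median is -0.2 kcal/mol over 79 steps computed alike; eight of ten lie between -0.6 kcal/mol and +0.7 kcal/mol; this step lies inside that span. The class's median move, -0.2 kcal/mol, is small: what counts on a next step of this class computed alike is the allowance: the barrier at B3LYP/def2-SVP with the median added came within 0.9 kcal/mol of the barrier at B3LYP-D3(BJ)/def2-SVP in eight of ten or more of these steps. This step's own sum, 87.5 kcal/mol, misses its barrier at B3LYP-D3(BJ)/def2-SVP by 0.3 kcal/mol: within the allowance; taken as it is, the barrier at B3LYP/def2-SVP misses that at B3LYP-D3(BJ)/def2-SVP by 0.1 kcal/mol; this step is one of the 79 steps counted. B3LYP-D3(BJ)/def2-SVP puts this step's barrier too low: on the same geometries ωB97M-V/def2-TZVP gives 95.5 kcal/mol.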